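Start with the drawn structure, `C=[C:3](/[N:8]=[N:7]/C)[CH:5](N)[CH3:6]`. C3 carries a terminal methylene group, the azo nitrogen N8 and the carbon C5. N8 is doubly bonded to N7, and N7 bears a methyl group. C5 holds an amino group and the methyl carbon C6, and H6 is one of the hydrogens on C6. The products are the enamine `N[CH:5]=[CH2:6]` and the fragment `C=[C:3]=[N:8][NH:7]C`.

Reading from one side of the arrow to the other, the changes can be named bond by bond. C6-H6 breaks. N7-H6 forms. C5-C3 breaks, and that is what splits the molecule into two pieces. C5-C6 rises to a double bond. C3-N8 rises to a double bond. N8-N7 drops to a single bond. At the saddle point the reacting atoms H6, C6, C5, C3, N8 and N7 form a ring of six atoms, with the hydrogen passing from carbon to nitrogen across it.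

The saddle point and the minima on both sides were optimised at B3LYP-D3(BJ)/def2-SVP; every other level here is a single point on those geometries. How high is the barrier for this fragmentation, and how does the number differ when another level is applied to the same structures? What does the reaction cost between its two end points? What does the dispersion term contribute?

A word on conventions: barriers are counted from the minimum at the reactant end of the path; unless something else is named they are given in electronic energy, in the gas phase, at B3LYP-D3(BJ)/def2-SVP.

For the climb to the saddle point, on the geometries optimised at B3LYP-D3(BJ)/def2-SVP, the saddle point's and those of the minima on both sides, the barrier in electronic energy above the minimum at the reactant end of the path in the gas phase comes to 49.9 kcal/mol at B3LYP-D3(BJ)/def2-SVP, 51.0 kcal/mol at B3LYP/def2-SVP, 57.3 kcal/mol at M06-2X/def2-TZVP and 59.4 kcal/mol at ωB97M-V/def2-TZVP.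

Now the reaction energies. At the geometry's own level the calculation finds a reaction energy in electronic energy between the minima at the two ends of the path at B3LYP-D3(BJ)/def2-SVP in the gas phase that comes to 23.2 kcal/mol. With the dispersion term left off there is a reaction energy in electronic energy between the minima at the two ends of the path at B3LYP/def2-SVP//B3LYP-D3(BJ)/def2-SVP in the gas phase that comes to 22.7 kcal/mol. Next comes a reaction energy in electronic energy between the minima at the two ends of the path at M06-2X/def2-TZVP//B3LYP-D3(BJ)/def2-SVP in the gas phase that comes to 25.4 kcal/mol. The remaining level gives a reaction energy in electronic energy between the minima at the two ends of the path at ωB97M-V/def2-TZVP//B3LYP-D3(BJ)/def2-SVP in the gas phase that comes to 28.0 kcal/mol.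

Then the shifts in the barrier, in the same order of levels. As for dispersion, at B3LYP-D3(BJ)/def2-SVP, in electronic energy, the D3(BJ) dispersion term lowers the barrier, counted from the minimum at the reactant end of the path, by 1.1 kcal/mol. Set against B3LYP-D3(BJ)/def2-SVP, M06-2X/def2-TZVP//B3LYP-D3(BJ)/def2-SVP raises the barrier, counted from the minimum at the reactant end of the path, by 7.4 kcal/mol, both in electronic energy in the gas phase. Set against B3LYP-D3(BJ)/def2-SVP, ωB97M-V/def2-TZVP//B3LYP-D3(BJ)/def2-SVP raises the barrier, counted from the minimum at the reactant end of the path, by 9.5 kcal/mol, both in electronic energy in the gas phase.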